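Groups on the reacting atoms first, straight off the drawing: `COC(=O)C[C-:1]([N+:2]#[C:7]C)[C:8](C)=[O:4]>>COC(=O)C[c:1]1[n:2][c:7](C)[o:4][c:8]1C`. The step drawn here, read from left to right, is a ring closure of a C-acyl nitrile ylide to an oxazole. The reactant is an open chain. C1 carries the formal negative charge and has three neighbours: N2, the acetyl carbon C8, and a methylene capped by a methyl ester group. N2 carries the formal positive charge and is triple-bonded to C7, whose other substituent is a methyl group. C8 bears a methyl group and is double-bonded to O4. The two ends that have to meet are C7 and O4, linked through N2, C1 and C8. C7-O4 forms, and it is the one bond drawn as new. C8-O4 drops to a single bond, C1-C8 rises to a double bond, and the triple bond C7-N2 drops to a double bond. The product is a neutral oxazole with a new five-membered ring: O4 is now bonded to both C7 and C8, C1 bears the methylene with its ester, and C7 and C8 each keep a methyl group. Gas phase, electronic energies, barriers from the reactant at its lowest located minimum; the geometries come from B3LYP-D3(BJ)/def2-SVP. -0.5 kcal/mol: by so much this step's barrier moves from B3LYP/def2-SVP, 5.5 kcal/mol, to B3LYP-D3(BJ)/def2-SVP, 5.0 kcal/mol. The moves of 53 steps computed alike in its class have the median -0.8 kcal/mol; the middle eight tenths reach from -1.3 kcal/mol to -0.2 kcal/mol: this step lies inside that span. For a next step computed alike expect the barrier at B3LYP-D3(BJ)/def2-SVP within 0.6 kcal/mol of its barrier at B3LYP/def2-SVP plus the class's median: eight of ten or more of the counted steps lay inside. If nothing is added, this step's barrier at B3LYP/def2-SVP is 0.5 kcal/mol off the one at B3LYP-D3(BJ)/def2-SVP; once the median is added the distance is 0.3 kcal/mol (the sum: 4.7 kcal/mol): within the allowance. This step is one of the 53 steps counted.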